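At the reactant end two molecules stand side by side with every bond as drawn: the aldehyde `C[CH:2]=[O:3]` and its partner `C=[CH:8][C:1](N)(O)[OH:6]`. In the aldehyde, C2 bears a methyl group and is doubly bonded to O3. In the partner, C1 is a saturated carbon that bears an amino group, two hydroxyl groups and a vinyl group. The vinyl group is attached through C8, and one of the hydroxyl groups is made up of O6 and H6. The products are the alcohol `C=[CH:8][CH:2](C)[OH:3]` and the acid `N[C:1](O)=[O:6]`.

Setting the two sides against each other gives the list of changes. The vinyl carbon moves from one carbon to the other: C8-C1 breaks and C2-C8 forms. The hydrogen moves from one oxygen to the other: O6-H6 breaks and O3-H6 forms. The remaining changes lie in the two carbon-oxygen bonds. C1-O6 rises to a double bond, and C2-O3 drops to a single bond. The atoms C1, C8, C2, O3, H6 and O6 are linked one to the next in a closed loop, so the reacting atoms form a ring of six atoms at the transition state.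

Several questions are open. Does the transfer of the vinyl group run alongside the transfer of the hydrogen, or does one of them go before the other? Where along the path does the transition state lie? How high is the barrier?

Two conventions are needed for the walk along the path. For the bonds, by bond order is meant the Wiberg bond order in the IAO basis. For the heights, energies are given in electronic energy at B3LYP-D3(BJ)/def2-SVP in the gas phase, unless something else is named, and a barrier is counted from the complex of the two partners.

The place to look near the start of the stretch is the set of four bonds that form or break, two of them around C8 and two around H6. In the calculation, 4% into the stretch of the path in which the bonds change, the electronic energy at B3LYP-D3(BJ)/def2-SVP in the gas phase stands at 17.5 kcal/mol above the complex of the two partners; C2-C8 is 2.39 Å long (bond order 0.10), O3-H6 is 1.76 Å long (0.08), C8-C1 is 1.66 Å long (0.87), O6-H6 is 0.97 Å long (0.78).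

The next thing to locate is the top of the profile. On the computed path, the transition state lies at 40% of the stretch of the path in which the bonds change. The carbon atoms and the hydrogen can be inspected there side by side: 40% into the stretch of the path in which the bonds change, the electronic energy at B3LYP-D3(BJ)/def2-SVP in the gas phase stands at 38.0 kcal/mol above the complex of the two partners; C2-C8 is 2.08 Å long (bond order 0.43), O3-H6 is 1.61 Å long (0.16), C8-C1 is 2.03 Å long (0.42), O6-H6 is 1.01 Å long (0.70). By that measure, judged by how far the bond changes have come, the transition state is early.

The height of this point is the path's own barrier, for which the calculation gives a barrier of 38.0 kcal/mol in electronic energy above the complex of the two partners at B3LYP-D3(BJ)/def2-SVP in the gas phase. A single-point energy on the same geometries yields a barrier of 47.0 kcal/mol in electronic energy above the complex of the two partners at ωB97M-V/def2-TZVP//B3LYP-D3(BJ)/def2-SVP in the gas phase.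

Now the question of sequence can be taken up, beginning with the vinyl group against the hydrogen. For the breaking bonds, along the path C8-C1 changes before O6-H6. For the forming bonds, along the path O3-H6 lags behind C2-C8. The two bonds to H6 remain to be set against each other, and here along the path O6-H6 and O3-H6 change together. As to the form of the whole profile, the path runs in one stage.

What is left is the product end, where the place of H6 between the two oxygen atoms and the distance from C8 to its former neighbour C1 are the things to read. In the computed structure there, 98% into the stretch of the path in which the bonds change, the electronic energy at B3LYP-D3(BJ)/def2-SVP in the gas phase stands at 16.3 kcal/mol below the complex of the two partners; C2-C8 is 1.60 Å long (bond order 0.97), O3-H6 is 1.01 Å long (0.70), C8-C1 is 2.50 Å long (0.02), O6-H6 is 1.54 Å long (0.17).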